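Notes to self on `Cl[C:4](=[CH2:3])/[CH:6]=[CH:5]\[CH3:2]>>Cl/[C:4]([CH3:3])=[CH:6]/[CH:5]=[CH2:2]`, reading the drawn structures to begin with. The reactant `[CH2:3]=[C:4](Cl)/[CH:6]=[CH:5]\[CH3:2]` is an open chain of five carbons with two double bonds. C3 is a terminal methylene end. Its neighbour C4 carries the chlorine. C6 and C5 make up the inner double bond, drawn cis, and C5 carries the methyl carbon C2, which holds H2. In the product `[CH2:2]=[CH:5]/[CH:6]=[C:4](\[CH3:3])Cl` the roles of the ends are swapped: C3 is a methyl carbon and C2 is a terminal methylene, while the chlorine still sits on C4.

Bookkeeping of bonds. H2-C2 breaks and H2-C3 forms. C2-C5 rises to a double bond and C6-C4 rises to a double bond. C5-C6 drops to a single bond and C4-C3 drops to a single bond. Counting H2, C2, C5, C6, C4 and C3 gives a cycle of six atoms around which all six changes run.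

What would one expect from the drawing alone? The forecaster reasoned that the cis double bond lets H2 reach C3 through that cycle of six atoms. It reasoned that no charges and no radicals would appear, so the hydrogen should pass over in one continuous motion through a single saddle. The two bonds to H2 were expected to change together. The forecaster thought that the chlorine, sitting on neither of the two carbons that exchange the hydrogen, would matter little for the barrier. The forecaster judged donor and acceptor carbon to be nearly alike, so the hydrogen should be shared almost equally at a central transition state. The barrier was expected to be high, because the forecaster thought the hydrogen must travel through a cyclic geometry of six atoms.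

Now along the path. Two conventions: bond orders are Wiberg bond orders in the IAO basis, and what follows is electronic energy at B3LYP-D3(BJ)/def2-SVP in the gas phase wherever nothing else is named, with each barrier counted from the minimum at the reactant end of the path.

Near the reactant end, look at where H2 stands between its two carbons: at 3% of the stretch of the path in which the bonds change the electronic energy at B3LYP-D3(BJ)/def2-SVP in the gas phase is 13.1 kcal/mol above the minimum at the reactant end of the path, with H2-C3 at 2.03 Å (bond order 0.05), H2-C2 at 1.11 Å (0.90).

Next question: where is the top, and how is H2 shared there? The calculation gives that the transition state comes at 49% of the stretch of the path in which the bonds change, and at the transition state, H2-C2 and H2-C3 are about equally far along. On the location: the blind forecast that the transition state would be central holds: judged by how far the bond changes have come, the transition state is central.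

How high is the top? The path's own saddle gives a barrier of 33.0 kcal/mol in electronic energy above the minimum at the reactant end of the path at B3LYP-D3(BJ)/def2-SVP in the gas phase. A single-point energy on the same geometries gives a barrier of 37.2 kcal/mol in electronic energy above the minimum at the reactant end of the path at ωB97M-V/def2-TZVP//B3LYP-D3(BJ)/def2-SVP in the gas phase. On the height: the blind forecast of 35.0 kcal/mol for the barrier in electronic energy above the minimum at the reactant end of the path at B3LYP-D3(BJ)/def2-SVP in the gas phase came out 2.0 kcal/mol too high, which counts as a hit.

Then the far side, again watching the two distances from H2: at 96% of the stretch of the path in which the bonds change the electronic energy at B3LYP-D3(BJ)/def2-SVP in the gas phase is 14.1 kcal/mol above the minimum at the reactant end of the path, with H2-C3 at 1.11 Å (bond order 0.88), H2-C2 at 2.02 Å (0.05).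

On the sequence of the two bonds to hydrogen: the blind forecast that the two bonds would change together along the path holds: along the path H2-C2 and H2-C3 change together.

On the shape of the whole path: the forecast that the path would run in one stage holds: along the path the bonds change in one stage.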